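What happens to the ring in this step, and how much should I allow on its barrier from one kind of calculation to another?

Start from the groups in the reaction as drawn, `CO[C:9]1=[C:1](OC)[C@@H:8](c2ccco2)[C:4]1=O>>CO[C:9](/[C:1](OC)=[CH:8]\c1ccco1)=[C:4]=O`: a methoxy group sits on C9, a second methoxy group on C1, a furan ring and one hydrogen on C8, and a carbonyl oxygen on C4. The step drawn here, read from left to right, is an electrocyclic ring opening of a cyclobutenone to a vinylketene.

Now go round the reactant. It is a four-membered ring of carbon atoms, C9, C1, C8 and C4 in turn, closed by the bond from C4 back to C9. C9 and C1 are the two ends of the ring's double bond, and each bears its methoxy group through the oxygen. C8 is the one saturated ring carbon and a stereocentre, and the furan ring is joined to it through the carbon next to the furan oxygen. C4 is the ketone carbon, bonded in the ring to both C8 and C9.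

The bond that is lost is C4-C8: it breaks, and the ring opens into a chain of the same four carbons. C4-C9 rises to a double bond. C1-C8 rises to a double bond. C9-C1 drops to a single bond. In the product, C4 bears just C9 and its oxygen, each by a double bond, and this is the new ketene unit. C8, no longer a stereocentre, bears its hydrogen and the furan ring on the new C1-C8 double bond, drawn with the furan ring on the same side as C9.

On geometries from B3LYP-D3(BJ)/def2-SVP throughout: electronic energies in the gas phase, with barriers from the minimum at the reactant end of the path. -1.9 kcal/mol: by so much this step's barrier moves from B3LYP-D3(BJ)/def2-SVP, 25.5 kcal/mol, to B3LYP-D3(BJ)/def2-TZVP, 23.6 kcal/mol. The 91 steps of its class computed alike show -1.4 kcal/mol in the median for that change, eight of ten between -1.9 kcal/mol and -1.1 kcal/mol: this step lies at the lower edge of that span. In eight of ten or more of these steps the class's median, added to the barrier at B3LYP-D3(BJ)/def2-SVP, gave the barrier at B3LYP-D3(BJ)/def2-TZVP to within 0.5 kcal/mol: on a next step of the class computed alike allow for that much. On this step itself 25.5 kcal/mol with the median added gives 24.1 kcal/mol, 0.5 kcal/mol from the 23.6 kcal/mol at B3LYP-D3(BJ)/def2-TZVP: within that allowance.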